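The question is what happens, bond by bond and at what energetic cost, in the step `COC[C:7]1=[C:8](OC)[CH2:6][S:9](=O)(=O)[CH2:3]1>>COC[C:7]([C:8](OC)=[CH2:6])=[CH2:3].O=[S:9]=O`.

Start with what the drawing shows. The reactant `COC[C:7]1=[C:8](OC)[CH2:6][S:9](=O)(=O)[CH2:3]1` is a five-membered ring of four carbons and one sulfur. S9 carries two oxygens and sits between the two ring methylene carbons, C3 and C6. The other two ring carbons, C7 and C8, are joined by the ring's double bond, and both are substituted: C8 bears a methoxy group and C7 a methoxymethyl group. Each methylene carbon therefore has a substituted carbon as its neighbour, with C6 next to C8 and C3 next to C7. The two sides of the ring differ, so C3-S9 and C6-S9 are two distinct bonds.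

On the right of the arrow stand the open-chain diene `[CH2:3]=[C:7](COC)[C:8](=[CH2:6])OC` and `O=[S:9]=O`. Reading the two sides against each other, C6-S9 and C3-S9 break, so S9 leaves with both its oxygens. C6-C8 and C7-C3 each rise to a double bond, and C8-C7 drops to a single bond.

The step drawn here, read from left to right, is a cheletropic loss of sulfur dioxide from a 3-sulfolene to a diene.

From the structures alone, one would expect a single transition state with no intermediate, and the path should run in one stage. The forecaster reasoned that the bond whose loosening would create electron deficiency within reach of the methoxy oxygen should lead. Loosening C3-S9 would place developing positive character at C3 and through the ring double bond at C8, where the methoxy oxygen could stabilise it. C3-S9 was thought to change before C6-S9. The forecaster expected both bonds to be stretched at the transition state, and it judged that state to be central. The forecaster thought the carbon-sulfur bonds strong, and it reasoned that the gain from the diene and the free sulfur dioxide would repay them only in part. The methoxy group should lower the barrier somewhat against an unsubstituted ring.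

The calculation now takes over, and the answer follows the path from the reactant end towards the product end. Energies are given in electronic energy at B3LYP-D3(BJ)/def2-SVP in the gas phase, unless something else is named, and a barrier is counted from the minimum at the reactant end of the path. Bond orders are Wiberg bond orders in the IAO basis.

The atoms to watch are S9 and its two ring neighbours, and the measures are the length and the bond order of each carbon-sulfur bond. 2% into the stretch of the path in which the bonds change, the electronic energy at B3LYP-D3(BJ)/def2-SVP in the gas phase stands at 5.2 kcal/mol above the minimum at the reactant end of the path; C6-S9 is 1.86 Å long (bond order 0.71), C3-S9 is 1.90 Å long (0.70).

Where does the transition state lie? The transition state comes at 48% of the stretch of the path in which the bonds change. The blind forecast that the transition state would be central holds: judged by how far the bond changes have come, the transition state is central.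

How high is it? The climb to that point comes to a 17.5 kcal/mol barrier in electronic energy above the minimum at the reactant end of the path at B3LYP-D3(BJ)/def2-SVP in the gas phase. Beside it stands a 31.7 kcal/mol barrier in electronic energy above the minimum at the reactant end of the path at ωB97M-V/def2-TZVP//B3LYP-D3(BJ)/def2-SVP in the gas phase. On the height, the blind forecast of 33.0 kcal/mol for the barrier in electronic energy above the minimum at the reactant end of the path at B3LYP-D3(BJ)/def2-SVP in the gas phase came out 15.5 kcal/mol too high.

Do the two carbon-sulfur bonds change in step, or one after the other? At the transition state, C6-S9 is less advanced than C3-S9. C3-S9 reaches half of its change at 41% of the stretch of the path in which the bonds change, and C6-S9 reaches half of its change at 57% of that stretch. The blind forecast that C3-S9 would change before C6-S9 along the path has the numbers leaning in its favour: they put C3-S9 ahead, though not by enough on every measure for a firm call. As to the shape of the path, the forecast that the path would run in one stage holds: the path has a single stage.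

The next thing to inspect is the same pair of bonds beyond the transition state. 75% into the stretch of the path in which the bonds change, the electronic energy at B3LYP-D3(BJ)/def2-SVP in the gas phase stands at 12.1 kcal/mol above the minimum at the reactant end of the path; C6-S9 is 2.36 Å long (bond order 0.26), C3-S9 is 2.69 Å long (0.10). At 75% of that stretch the path is not yet at its end: the energy there lies 15.1 kcal/mol above the minimum at the product end of the path. For the step the calculation gives a -3.0 kcal/mol reaction energy in electronic energy between the minima at the two ends of the path at B3LYP-D3(BJ)/def2-SVP in the gas phase. With the geometries unchanged, a better level, ωB97M-V/def2-TZVP, gives this step a reaction energy of +10.4 kcal/mol. In electronic energy the step is therefore uphill, not downhill.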